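Which bonds change in this step, and what sits at the reacting atoms?

Start from the drawing: `CC(C)CC[S@H+:5][SiH2-:4]>>CC(C)CC[S:5][SiH3:4]`.

As drawn, from left to right, this step is a shift of a hydrogen from sulfur to silicon in the Lewis adduct of a silylene with a single thiol molecule, the second half of the insertion into the S-H bond, computed in the gas phase.

In the reactant, S5 carries three partners: Si4, H5 and a chain of two methylene groups that ends in an isopropyl group. S5 bears a formal positive charge. Si4 holds two hydrogens besides S5 and bears a formal negative charge. H5 passes from S5 to Si4: the S5-H5 bond breaks and the Si4-H5 bond forms. In the product, S5 has two partners, the chain and Si4, and no formal charge. Si4 holds three hydrogens, the former H5 among them, and has no formal charge either. The reactant is drawn with a defined configuration at S5, and the product is drawn with none.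

All barriers rest on electronic energies from B3LYP-D3(BJ)/def2-SVP; a barrier is counted from the reactant at its lowest located minimum; every structure stays as optimised in the gas phase; a solvent model changes the energy alone. This step has a barrier of 16.1 kcal/mol in the gas phase and one of 20.7 kcal/mol in a conductor-like polarizable continuum model of acetonitrile; the shift with the change of medium is +4.6 kcal/mol. Among the steps counted for the class, 141 in all, the shift of the barrier has +3.7 kcal/mol as its median and +2.8 kcal/mol to +4.6 kcal/mol as the span of eight in ten; this step is one of the counted; it lies at the upper edge of that span. Should a further step of the class come up, the barrier in the gas phase plus 3.7 kcal/mol serves as the estimate of the one in the conductor-like model of acetonitrile; the margin on that is 0.9 kcal/mol (so far does the span reach from its median); what the margin covers is the shift's spread among the counted steps, not a model's error. For the step at hand, 16.1 kcal/mol plus 3.7 kcal/mol gives 19.8 kcal/mol, while the conductor-like model of acetonitrile gives 20.7 kcal/mol, and that leaves 0.9 kcal/mol, inside the margin; with nothing added the gap would be 4.6 kcal/mol.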